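The methyl member is `C[C:7]([CH:1]=[CH2:2])=[CH2:5].N#C[C:3]#[CH:9]>>C[C:7]1=[CH:1][CH2:2][CH:9]=[C:3](C#N)[CH2:5]1` and the propyl member is `CCC[C:7]([CH:1]=[CH2:2])=[CH2:5].N#C[C:3]#[CH:9]>>CCC[C:7]1=[CH:1][CH2:2][CH:9]=[C:3](C#N)[CH2:5]1`.

Each of the two reactions drawn here, read from left to right, is a Diels-Alder reaction with an alkyne as the dienophile.

The one change between the two structures is the group on C7: a methyl group in the methyl member, a straight propyl group in the propyl member. In each member one molecule is a conjugated diene, its four-carbon chain running C5, C7, C1, C2, with double bonds C7-C5 and C2-C1. The other molecule, identical in the two members, is an alkyne: C3 carries a cyano group, C9 carries a hydrogen, and C9-C3 is the triple bond. Two bonds form, C2-C9 and C5-C3, joining the ends of the diene to the alkyne carbons. No bond is drawn as breaking. C1-C7 rises to a double bond. C2-C1 drops to a single bond, as does C7-C5. C9-C3, triple in the reactant, is a double bond in the product. C7, the atom that carries the varied group, forms no new bond; it stands next to C5, one end of the new bond C5-C3. Each product is a ring of six carbon atoms, C1, C2, C9, C3, C5 and C7, with the cyano group on C3 and the methyl or propyl group on C7.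

The numbers compared are electronic energies in the gas phase; each structure is the one optimised at B3LYP-D3(BJ)/def2-SVP, whatever the level of its energy; at 1.0 kcal/mol or less a gap counts as too close to call; a barrier means, for both members, the height above the separated molecules.

The methyl member's barrier stands at 13.8 kcal/mol and the propyl member's at 11.9 kcal/mol at B3LYP-D3(BJ)/def2-SVP; the gap is 1.9 kcal/mol, and the lower barrier is the propyl member's.

At ωB97M-V/def2-TZVP one finds a barrier of 20.0 kcal/mol for the methyl member and of 18.2 kcal/mol for the propyl member; the propyl member's is the lower by 1.8 kcal/mol.

From B3LYP-D3(BJ)/def2-SVP to ωB97M-V/def2-TZVP the methyl member's barrier moves by +6.2 kcal/mol and the propyl member's by +6.3 kcal/mol; the gap between the two, counted as the propyl member's barrier less the methyl member's, changes from -1.9 kcal/mol to -1.8 kcal/mol, by 0.1 kcal/mol.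

Among 215 counted pairs that 239 reactions of the class form, the median size of a barrier's move is 5.9 kcal/mol, that of a gap's move 0.5 kcal/mol; 1.0 kcal/mol or less is the move of eight gaps in ten; of the 138 pairs with a called gap at B3LYP-D3(BJ)/def2-SVP the order is the same at ωB97M-V/def2-TZVP for 113, the other way round for 1 and too close to call for 24; this pair is among those counted.

With a further pair of the class in view, what the gap is at B3LYP-D3(BJ)/def2-SVP serves as the estimate at ωB97M-V/def2-TZVP, and eight of ten stay within 1.0 kcal/mol of that; a single barrier is another matter: its median move, 5.9 kcal/mol, is at least twice the gap's, 0.5 kcal/mol; these numbers are on the change of level alone, not on how true either level is.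

For this pair the gap's move is 0.1 kcal/mol: within the 1.0 kcal/mol that covers eight cases of ten; and the order stands: the lower barrier is the propyl member's at B3LYP-D3(BJ)/def2-SVP and at ωB97M-V/def2-TZVP.

How often such an estimate holds was counted on some computed cases of the class; for further cases it may hold less often.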